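`[N-:9]=[N+:2]=[O:1].COc1cccc(C[C:6]#[CH:7])c1`

Of the four atoms that take part in the new bonds, C6 alone carries a carbon substituent in the drawing `[N-:9]=[N+:2]=[O:1].COc1cccc(C[C:6]#[CH:7])c1>>COc1cccc(C[c:6]2[n:9][n:2][o:1][cH:7]2)c1`. The step drawn here, read from left to right, is a 1,3-dipolar cycloaddition of nitrous oxide to an alkyne.

Two molecules stand on the left of the arrow. Nitrous oxide, `[N-:9]=[N+:2]=[O:1]`, is a chain of three atoms, N9, N2 and O1, drawn with a formal negative charge on the terminal nitrogen N9 and a formal positive charge on the central nitrogen N2. The second molecule, `[CH:7]#[C:6]Cc1cccc(OC)c1`, is a terminal alkyne: C7 is its end carbon and bears a hydrogen, while C6 is its inner carbon and bears a methylene group, which links it to a benzene ring with a methoxy group meta to that link. One molecule stands on the right, `COc1cccc(C[c:6]2[cH:7][o:1][n:2][n:9]2)c1`, with a five-membered ring of O1, N2, N9, C6 and C7 and no formal charges. Two bonds form. O1-C7 joins the oxygen end of the chain to the hydrogen-bearing carbon, and N9-C6 joins the nitrogen end to the carbon with the methylene group. No drawn bond breaks. C7-C6 is a triple bond in the alkyne and a ring bond on the right, and O1-N2 and N2-N9, double bonds in the chain, are ring bonds there as well.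

For both reaction energies the reactant side's energy is taken off the product side's: a difference between the separate, relaxed molecules of the two sides; in this class two molecules become one; energies, geometries and harmonic frequencies alike come from B3LYP-D3(BJ)/def2-SVP, gas phase. The correction of this step is +3.9 kcal/mol: its reaction energy is -45.4 kcal/mol in electronic energy and -41.5 kcal/mol with zero-point energy. The correction is a change in zero-point energy, the energy that every vibration keeps even at absolute zero: one molecule made from two has more vibrations than the two had together. Class aside, over 22,029 computed steps in which two molecules become one, none larger than 28 non-hydrogen atoms, the correction has a median of +4.5 kcal/mol, and four in five lie between +3.4 kcal/mol and +5.6 kcal/mol; a step of an unknown class can go by this: add 4.5 kcal/mol to its electronic reaction energy, give or take 1.1 kcal/mol. That count is mostly of cycloadditions, though, and a whole class of any kind can lie outside its margin. Narrowed to this class (56 counted steps) the median correction is +3.5 kcal/mol and four in five fall between +3.2 kcal/mol and +3.9 kcal/mol; this step's own correction lies at the upper end of that range. With the class known, add 3.5 kcal/mol to a further step's electronic reaction energy to get the one with zero-point energy, with a margin of 0.4 kcal/mol (how far that range reaches from its median); both margins are on the correction between the two kinds of energy, neither on the level's own error. On this step the coarser rule gives -40.9 kcal/mol against -41.5 kcal/mol computed: 0.6 kcal/mol apart, inside the coarser rule's margin of 1.1 kcal/mol. By the class's rule the estimate is -45.4 kcal/mol plus 3.5 kcal/mol, or -41.9 kcal/mol: a gap of 0.4 kcal/mol to the computed -41.5 kcal/mol, inside that rule's margin of 0.4 kcal/mol; on this step the class's rule is the closer of the two.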